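At the reactant end of the path every bond is still as drawn on the left, and the two molecules stand apart: `C=C/[CH:1]=[N+:5](\C)[CH2-:9].N#CC[CH:6]=[CH2:8]>>C=C[C@@H:1]1[N:5](C)[CH2:9][CH2:8][C@H:6]1CC#N`. As drawn, from left to right, this step is a 1,3-dipolar cycloaddition of an azomethine ylide to an alkene.

So the left-hand molecule is the ylide, and its three reacting atoms run C1, N5, C9. C1 has one hydrogen, is double-bonded to N5 and carries a vinyl group. N5 has the formal positive charge and a methyl group. C9 is a methylene end with the formal negative charge, and it bears nothing beyond its two hydrogens and N5. The alkene has its double bond between C6 and C8. C8 is a terminal methylene with two hydrogens and no substituent. C6 has one hydrogen and a cyanomethyl group, so the cyano group stands one carbon away from C6, joined through a methylene and not directly on the reacting atom.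

Now the bond bookkeeping, worth writing out each time. C1-C6 forms, joining the vinyl-bearing carbon of the ylide to the substituted carbon of the alkene. C9-C8 forms, joining the two methylene ends. That makes two new bonds, both carbon-carbon. In the same step C1-N5 drops to a single bond and C6-C8 drops to a single bond. N5-C9 is drawn single on both sides of the arrow, so I give it no word of change here.

Reading the product, `C=C[C@H:1]1[C@H:6](CC#N)[CH2:8][CH2:9][N:5]1C`, the atoms C1, N5, C9, C8 and C6 make up a five-membered ring, and the formal charges are gone. N5 is now a neutral amine nitrogen bound to C1, C9 and its methyl group. C1 keeps the vinyl group and C6 keeps the cyanomethyl group, so these two groups end up on adjacent ring carbons, and both carbons are drawn as defined stereocentres. C8 and C9 are ring methylenes. The vinyl double bond and the cyano group come through as drawn, and neither is among the bonds that change.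

Back on the path, at the saddle point the reacting atoms form a ring of five atoms, and the shape is exo.

A bond's progress is the share made of its change in Wiberg bond order from end to end of the path; the energies, electronic, in the gas phase, at B3LYP-D3(BJ)/def2-SVP, count from the complex of the two partners. 2.6 kcal/mol up to the saddle point, -48.2 kcal/mol from end to end of the path. At the saddle point C1-C6 measures 2.55 Å (bond order 0.20) and C9-C8 measures 2.36 Å (bond order 0.29). At the saddle point the two forming bonds have come 23% of their way on the mean; its class, 258 steps computed alike, has a median of 27%, with eight of ten from 20% to 30%: this step lies inside that span. Of these steps the half with a reaction energy of -43.0 kcal/mol or under has its saddle points at a median of 26%, the other half at 27%: within a point of each other: in this class the two halves do not part; this step is of the more downhill half. Three classes, computed alike and ordered by their median reaction energies, each with that median and, behind it, the median of how far the bonds have come at its saddle points: this step's own class, 258 steps: -43.0 kcal/mol, 27%; 614 steps of the kind a hetero-Diels-Alder reaction of a diene with a heterodienophile: -15.4 kcal/mol, 43%; 333 steps of the kind a cheletropic loss of carbon monoxide from a cyclic ketone to a diene: +28.4 kcal/mol, 58%. On a next step of this step's class allow for 7 points to either side of the class's median: eight of ten or more of its steps lie within that. For steps of this kind the more reliable ωB97M-V/def2-TZVP puts the reaction energy about 9 kcal/mol lower than B3LYP-D3(BJ)/def2-SVP does, which would make it about -57 kcal/mol for this step. At ωB97M-V/def2-TZVP the median reaction energy for this step's class would be about -52 kcal/mol in place of -43.0 kcal/mol.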